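Which bonds change in `CC(=O)[N:3]=[C:4]=O.O=[CH2:8]>>CC(=O)[NH:3][C:4](=O)[CH:8]=O`, and what barrier does the calculation give for that step?

The bonds change in a ring of four atoms at the saddle point: N3, C4, C8 and H8. What changes in this step is this: a carbon-carbon bond forms, a hydrogen-nitrogen bond forms, a carbon-hydrogen bond breaks and a carbon-nitrogen double bond becomes a single bond; the class of this step holds steps that start from two molecules, taken from a public data set and computed anew, that share one pattern of such changes with it. The class takes in which changing bonds share an atom and leaves out all else in a structure; in size the members go up to 10 non-hydrogen atoms.

One reactant, `CC(=O)[N:3]=[C:4]=O`, is acetyl isocyanate. The acetyl group is a methyl group on a carbonyl carbon, and that carbonyl carbon is joined to N3 by a single bond. N3 is joined to C4 by a double bond, and C4 bears a double-bonded oxygen, which places C4 between two double bonds. The other reactant, `[CH2:8]=O`, is formaldehyde, whose carbon C8 bears a double-bonded oxygen and two hydrogens, H8 among them. Neither molecule carries a formal charge as drawn. Across the two molecules, C4 is the partner of C8 and N3 is the partner of H8. C4-C8 forms between the carbon of the isocyanate and the carbon of formaldehyde. C8-H8 breaks, and N3-H8 forms in the same step. N3-C4 drops to a single bond. The new chain of the product, `CC(=O)[NH:3][C:4](=O)[CH:8]=O`, runs from the acetyl group through N3 and C4 to C8: N3 now bears the former H8, C4 now bears C8, and C8 now bears C4 and one hydrogen.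

The two barriers told here count from the separated molecules; in this class two molecules meet at the saddle point; all at B3LYP-D3(BJ)/def2-SVP, geometries and harmonic frequencies too, as ideal gases at 298.15 K and 1 atm each. From electronic to Gibbs free energy a barrier adds three changes: zero-point energy, thermal enthalpy, and entropy times minus the temperature. For this step the calculation gives 67.5 kcal/mol in electronic energy and 75.8 kcal/mol in free energy: its correction is +8.3 kcal/mol. Taken alone the entropy term amounts to +10.9 kcal/mol; joining two freely moving molecules into one unit at the saddle point trades translation and rotation for vibration. 75 of this class's steps give a median correction of +9.0 kcal/mol; their middle four fifths span +7.4 kcal/mol to +11.2 kcal/mol; the step told here lies inside that range. For a further step of the class: its electronic barrier plus 9.0 kcal/mol, margin 2.2 kcal/mol: enough in at least four of five counted steps. Here: 76.5 kcal/mol by the sum, 75.8 kcal/mol by the calculation: 0.7 kcal/mol apart, inside the margin.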